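`[Pd+:5]([c:4]1cccc(Cc2ccc3n(cc(c(c3c2O)=O)C(=O)O)CCC)c1F)(<-[OH:1][B-:3](O)([c:6]1cccs1)O)<-[P:2](C(C)(C)C)(C(C)(C)C)C(C)(C)C`

Start with what stays the same on both sides of the step. Pd5 keeps its aryl ring at C4, with the fluorine on the carbon next to C4 and, through a methylene link, the quinolone acid with its propyl group on nitrogen. O1 stays attached to both Pd5 and B3, and the remaining hydroxyl groups stay on B3. Your eye belongs on the thienyl ring, attached through C6. Here is the step: `[Pd+:5]([c:4]1cccc(Cc2ccc3n(cc(c(c3c2O)=O)C(=O)O)CCC)c1F)(<-[OH:1][B-:3](O)([c:6]1cccs1)O)<-[P:2](C(C)(C)C)(C(C)(C)C)C(C)(C)C>>[Pd:5](<-[P:2](C(C)(C)C)(C(C)(C)C)C(C)(C)C)(<-[OH:1][B:3](O)O)([c:6]1cccs1)[c:4]1cccc(Cc2ccc3n(CCC)cc(c(c3c2O)=O)C(O)=O)c1F`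

What kind of step is this? The step is a transmetalation from boron to palladium. What else sits on the metal? Pd5 carries tri-tert-butylphosphine through P2. And the thienyl ring? The drawing leaves it out, but C6 bridges B3 and Pd5 from the start. The bond Pd5-C6 is completed, and C6-B3 is lost. On the left, B3 bears a formal negative charge and palladium a formal positive one; on the right, both charges are gone. The source of energies and coordinates is a neural network potential named OrbMol v2.

Looking only at the drawing, a forecaster reasoned that the cationic palladium had an open site opposite P2, with the thienyl carbon C6 already leaning into it. That made the step a short shift inside the ring of Pd5, O1, B3 and C6, needing neither ligand loss nor major reorganisation. The forecaster took the tetrahedral, anionic boron to hold C6 on a long, polarised bond, and the electron-rich thienyl to act as a good nucleophile toward the electrophilic metal. Boron was pictured flattening toward trigonal geometry and ending as neutral boric acid still held through O1, with charge neutralisation making the step clearly downhill in the gas phase. The fluorinated aryl at C4 was thought to stay opposite O1 and keep Pd5-O1 weak, while the quinolone side stayed a spectator. From a downhill, pre-organised step the forecaster inferred a fairly low barrier and a somewhat early saddle point, with Pd5-C6 only a little longer than its final value. The cost was placed chiefly in stretching C6-B3, with ring strain partly offset by the contact between metal and carbon.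

Now turn to the calculation. The potential approximates ωB97M-V with def2-TZVPD. How do the atoms travel? Pd5-C6 is 2.32 Å at the outset, 2.12 Å at the top and 2.02 Å at the finish. C6-B3 is 1.66 Å at the outset and 1.96 Å at the top. At the top C6 stands opposite P2, and O1 opposite C4. What happens around boron? The sum of the three oxygen-boron-oxygen angles at B3 is 331° at the outset, 342° at the top and 360° at the finish. B3-O1 stands at 1.47 Å at the top, against 1.53 Å at the outset and 1.40 Å at the finish. And the other contacts on the metal? Pd5-P2 moves from 2.34 Å at the outset to 2.39 Å at the top and to 2.47 Å at the finish. At the outset the angle C4-Pd5-O1 is 167°, at the top 164°, at the finish 164°.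

How did the forecast hold up on the bonds? For the forming bond at the transition state the guess came to 2.24 Å, 0.12 Å too long. On the breaking bond at the saddle point the forecaster said 1.88 Å, which is 0.08 Å too short.

What does the climb cost? Counting starts at the starting form, in gas-phase electronic energy. The computation gives a 10.2 kcal/mol barrier. The path was traced from one initial conformer. Counted from the start, the final form is 1.0 kcal/mol lower, and the profile holds 11.2 kcal/mol for the reverse step. At this level, the forward step is less downhill than the forecaster expected. The guess of 9.0 kcal/mol for the barrier ended up 1.2 kcal/mol too low. Keep the frame of this story in view. Only this one step of the cycle was calculated.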